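At the reactant end of the path the two partners are still the molecules drawn on the left, and each bond that is to change stands as drawn: `CC(=O)O[c:6]1nc[cH:7][n:4][n:9]1.c1cc(C[C:3]#[CH:1])co1>>CC(=O)O[c:6]1nc[cH:7][cH:1][c:3]1Cc1ccoc1.[N:4]#[N:9]`. The step drawn here, read from left to right, is a Diels-Alder reaction of a triazine or pyridazine with an alkyne in which dinitrogen leaves in the same kinetic step. From the saddle point the path followed at this level leads down to the aromatic ring and dinitrogen and passes the bicyclic adduct's geometry without stopping at a minimum.

The first partner, `CC(=O)O[c:6]1nc[cH:7][n:4][n:9]1`, is a six-membered ring of three nitrogen atoms and three carbon atoms. Walking round it from C6, one meets a ring nitrogen, a carbon bearing hydrogen, then C7, N4 and N9, and N9 closes the ring back onto C6. C6 carries the acetate group through an oxygen atom, and C7 carries a hydrogen. N4 and N9 are bonded to each other. The second partner, `[CH:1]#[C:3]Cc1ccoc1`, is a terminal alkyne: C1 carries a hydrogen, and C3 is attached to a methylene group that leads to a furan ring.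

Two bonds form, C6-C3 and C7-C1. Two bonds break, C6-N9 and N4-C7, and N4 and N9 leave as dinitrogen. The organic product, `CC(=O)O[c:6]1nc[cH:7][cH:1][c:3]1Cc1ccoc1`, has a six-membered ring with one nitrogen atom. In it the acetate group stays on C6, and the methylene group stays on C3.

Energies and bond orders now come into the account. Here the level is B3LYP-D3(BJ)/def2-SVP in the gas phase, energies are told in electronic energy and a barrier is measured from the complex of the two partners, save where something else is named. Bond orders are Wiberg bond orders in the IAO basis.

How far apart do C6 and C3, and C7 and C1, stand near the start of the stretch in which the bonds change, and how long are C6-N9 and N4-C7 there? 2% of the way along the stretch of the path in which the bonds change, the electronic energy at B3LYP-D3(BJ)/def2-SVP in the gas phase lies 22.0 kcal/mol above the complex of the two partners; C6-C3 measures 2.61 Å (bond order 0.07), C7-C1 measures 2.40 Å (0.10), C6-N9 measures 1.35 Å (1.33), N4-C7 measures 1.34 Å (1.41).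

Where does the transition state lie? The transition state is reached at 20% of the stretch of the path in which the bonds change. The climb to it comes out as a 31.8 kcal/mol barrier at B3LYP-D3(BJ)/def2-SVP in the gas phase, in electronic energy, above the complex of the two partners. Beside that barrier stands a 34.7 kcal/mol barrier at ωB97M-V/def2-TZVP//B3LYP-D3(BJ)/def2-SVP in the gas phase, in electronic energy, above the complex of the two partners.

How far have the bond changes come at that saddle point? Judged by how far the bond changes have come at the transition state, 21% on average (under 40% early, over 60% late), the transition state is early; the per cent of the stretch says where it lies on the way, which is another measure.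

Do the four bonds change together or one after the other? Along the path C6-N9 lags behind C7-C1, and along the path C6-C3 changes before N4-C7. Along the path N4-C7 and C6-N9 change together. The path runs in two stages through a single transition state, with no minimum between them.

Where along the stretch does each bond reach its midpoint? C7-C1 is half changed at 30% of the stretch of the path in which the bonds change, and C6-C3 is half changed at 38% of that stretch. N4-C7 is half changed at 65% of that stretch, and C6-N9 is half changed at 66% of that stretch.

What remains of C6-N9 and N4-C7 toward the close of the stretch, and what has become of C6-C3 and C7-C1? 97% of the way along the stretch of the path in which the bonds change, the electronic energy at B3LYP-D3(BJ)/def2-SVP in the gas phase lies 60.2 kcal/mol below the complex of the two partners; C6-C3 measures 1.42 Å (bond order 1.25), C7-C1 measures 1.41 Å (1.36), C6-N9 measures 2.22 Å (0.10), N4-C7 measures 2.29 Å (0.10). The path goes on beyond the point at 97% of that stretch: the energy there is still 34.1 kcal/mol above the minimum at the product end of the path. The step has a reaction energy of -94.3 kcal/mol at B3LYP-D3(BJ)/def2-SVP in the gas phase, in electronic energy, between the minima at the two ends of the path.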